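In `COC(=O)c1cccc([C:8]2=[CH:3][C:6](=[O:4])[C:9](=[O:1])[O:5]2)c1>>COC(=O)c1cccc([C:8]([CH:3]=[C:6]=[O:4])=[O:5])c1.[C-:9]#[O+:1]` the bonds that have to break are O5-C9 and C9-C6, and the ones that have to be made are multiple bonds between atoms already joined: O5-C8, C9-O1 and C6-C3. The step drawn here, read from left to right, is a loss of carbon monoxide from a furan-2,3-dione to an alpha-oxoketene.

Left side, one molecule. Its five-membered ring holds C8, C3, C6, C9 and O5. Read round the ring: C8 is double-bonded to C3, C3 is singly bonded to C6, C6 to C9, C9 to O5, and O5 closes back onto C8 with a single bond. C3 carries one hydrogen. C6 bears O4 as a ketone oxygen. C9 bears O1 as a carbonyl oxygen and also holds the ring oxygen O5, so C9 is the carbonyl carbon of a cyclic ester, right next to the ketone carbon C6. C8 carries the aryl group, a benzene ring with a methyl ester group meta to C8. The bonds of the benzene ring and of that ester group stay as drawn on both sides.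

Now the changes. O5-C9 breaks and C9-C6 breaks, which cuts C9 out of the ring on both of its sides. C9-O1 rises to a triple bond, and those two atoms leave as carbon monoxide, a separate molecule drawn with a formal minus on C9 and a formal plus on O1. O5-C8 rises to a double bond. C3-C8 drops to a single bond. C6-C3 rises to a double bond. C6-O4 is drawn double on both sides.

New on the right is an open chain where the ring stood: C8 is now an aryl ketone carbon, and C6 is the ketene carbon, double-bonded to both C3 and O4.

Both barriers count from the reactant at its lowest located minimum, at B3LYP-D3(BJ)/def2-SVP, with geometries and harmonic frequencies of that level, as an ideal gas at 298.15 K and 1 atm; in this class one molecule passes through the saddle point. The Gibbs free energy of activation is the electronic barrier plus the changes in zero-point energy and thermal enthalpy, plus the entropy term, which is minus the temperature times the change in entropy. This reaction's barrier: 28.0 kcal/mol in electronic energy, 23.8 kcal/mol in free energy; the correction is -4.2 kcal/mol. One molecule keeps its translation and nearly all its rotation: the entropy term alone comes to -2.2 kcal/mol. Four in five of 313 counted reactions of the class show a correction from -4.5 kcal/mol to -3.2 kcal/mol, median -4.0 kcal/mol; here it lies inside that range. Among these reactions a correction of -4.0 kcal/mol brought the electronic barrier to the one in free energy, within a margin of 0.8 kcal/mol, in at least four cases in five. What the median correction gives here, 24.0 kcal/mol, misses the computed 23.8 kcal/mol by 0.2 kcal/mol: inside the margin.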